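`[F:7][C:6][F:3].N#CC[C:1]#[C:5]C(F)(F)F`

The carbene carbon C6 bears two fluorine atoms, F7 and F3. In the alkyne, a triple bond joins C1 to C5; C5 carries the trifluoromethyl group, and C1 carries a methylene end that leads on to the cyano group. The step is drawn as `[F:7][C:6][F:3].N#CC[C:1]#[C:5]C(F)(F)F>>N#CC[C:1]1=[C:5](C(F)(F)F)[C@@:6]1([F:7])[F:3]`. The step drawn here, read from left to right, is an addition of a singlet carbene to an alkyne (a cyclopropene forms). Two bonds form, C6-C1 and C6-C5, and a three-membered ring closes. C1-C5 is drawn triple on the left and double on the right.

From these structures, the forecaster reasoned that the fluorine lone pairs would feed the empty p orbital of C6 and would make the carbene sluggish. The forecaster judged that the trifluoromethyl group and the methylene bearing the cyano group would each deplete the alkyne. A depleted alkyne was expected to be a worse partner for an electrophilic carbene, and the barrier should sit above that of a plain dialkyl alkyne. The forecaster reasoned that two new sigma bonds in place of one pi bond would ordinarily be strongly downhill, but that the closed ring and the fluorines' lost stabilization would temper the gain. A clearly exothermic but tempered reaction was expected.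

How high is the barrier? The level is ωB97M-V/def2-TZVP//B3LYP-D3(BJ)/def2-SVP in the gas phase and the energies are given in electronic energy, unless something else is named; a barrier is counted from the separated molecules. The calculation gives an 11.8 kcal/mol barrier in electronic energy above the separated molecules at ωB97M-V/def2-TZVP//B3LYP-D3(BJ)/def2-SVP in the gas phase. The blind forecast of 22.0 kcal/mol for the barrier in electronic energy above the separated molecules at ωB97M-V/def2-TZVP//B3LYP-D3(BJ)/def2-SVP in the gas phase lies 10.2 kcal/mol over the calculated value.

The same saddle point can be quoted in other kinds of energy. Counting zero-point energy yields a 12.7 kcal/mol barrier in electronic energy with zero-point energy above the separated molecules at ωB97M-V/def2-TZVP//B3LYP-D3(BJ)/def2-SVP in the gas phase. The enthalpy of activation is the difference in enthalpy between the saddle point and the starting molecules. Here the enthalpy scale shows a 12.3 kcal/mol barrier in enthalpy above the separated molecules at ωB97M-V/def2-TZVP//B3LYP-D3(BJ)/def2-SVP in the gas phase. Passing to free energy, one arrives at a 25.1 kcal/mol barrier in free energy (harmonic, 1 atm) above the separated molecules at ωB97M-V/def2-TZVP//B3LYP-D3(BJ)/def2-SVP in the gas phase. A separate treatment of the low modes yields a 25.2 kcal/mol barrier in free energy (low modes after Grimme, 1 atm) above the separated molecules at ωB97M-V/def2-TZVP//B3LYP-D3(BJ)/def2-SVP in the gas phase. With the other standard state, the harmonic treatment has a 23.2 kcal/mol barrier in free energy (harmonic, 1 M) above the separated molecules at ωB97M-V/def2-TZVP//B3LYP-D3(BJ)/def2-SVP in the gas phase. With both changes in place, the calculation arrives at a 23.3 kcal/mol barrier in free energy (low modes after Grimme, 1 M) above the separated molecules at ωB97M-V/def2-TZVP//B3LYP-D3(BJ)/def2-SVP in the gas phase.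

The choice of functional and basis set is a separate matter. With the saddle point and the minima on both sides kept as optimised at B3LYP-D3(BJ)/def2-SVP, the barrier in electronic energy above the separated molecules in the gas phase comes to 4.1 kcal/mol at B3LYP-D3(BJ)/def2-SVP, 7.0 kcal/mol at M06-2X/6-31G(d), 10.5 kcal/mol at M06-2X/def2-TZVP, 10.3 kcal/mol at ωB97X-D/6-311+G(d,p) and 11.8 kcal/mol at ωB97M-V/def2-TZVP. Taken one at a time, going from B3LYP-D3(BJ)/def2-SVP to M06-2X/6-31G(d)//B3LYP-D3(BJ)/def2-SVP, in electronic energy in the gas phase, raises the barrier, counted from the separated molecules, by 2.9 kcal/mol. In the same way, going from B3LYP-D3(BJ)/def2-SVP to M06-2X/def2-TZVP//B3LYP-D3(BJ)/def2-SVP, in electronic energy in the gas phase, raises the barrier, counted from the separated molecules, by 6.4 kcal/mol. Likewise, going from B3LYP-D3(BJ)/def2-SVP to ωB97X-D/6-311+G(d,p)//B3LYP-D3(BJ)/def2-SVP, in electronic energy in the gas phase, raises the barrier, counted from the separated molecules, by 6.2 kcal/mol.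

The continuum models come last. Going from the gas phase to a conductor-like polarizable continuum model of acetonitrile at B3LYP-D3(BJ)/def2-SVP, in electronic energy, raises the barrier, counted from the separated molecules, by 1.8 kcal/mol. Next, going from the gas phase to the SMD (solvation model based on density) continuum model of acetonitrile at B3LYP-D3(BJ)/def2-SVP, in electronic energy, moves the barrier, counted from the separated molecules, by 0.3 kcal/mol, which counts as about the same. Finally, going from the gas phase to the SMD (solvation model based on density) continuum model of toluene at B3LYP-D3(BJ)/def2-SVP, in electronic energy, moves the barrier, counted from the separated molecules, by 0.6 kcal/mol, which counts as about the same.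

The step leads to the closed ring. The path ends with a reaction energy of -47.8 kcal/mol in electronic energy between the minima at the two ends of the path at ωB97M-V/def2-TZVP//B3LYP-D3(BJ)/def2-SVP in the gas phase. The geometry's own level has a reaction energy of -52.8 kcal/mol in electronic energy between the minima at the two ends of the path at B3LYP-D3(BJ)/def2-SVP in the gas phase. The calculation also finds a reaction energy of -51.1 kcal/mol in electronic energy between the separate, relaxed molecules of the two sides at ωB97M-V/def2-TZVP//B3LYP-D3(BJ)/def2-SVP in the gas phase. The blind forecast of -27.0 kcal/mol for the reaction energy in electronic energy between the separate, relaxed molecules of the two sides at ωB97M-V/def2-TZVP//B3LYP-D3(BJ)/def2-SVP in the gas phase lies 24.1 kcal/mol over the calculated value.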